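`C[N+:1](C)(C)[N-:8][C:4](=O)[CH:7]1CC1`

Student: What happens at the reacting atoms of this molecule, and how high is the barrier of the step?

Tutor: Start with the groups as drawn. N1 carries three methyl groups and a formal positive charge, and its fourth bond goes to N8, which carries a formal negative charge. N8 is bonded on its other side to the carbonyl carbon C4. Besides its oxygen and N8, C4 carries C7. C7 is the ring carbon of a three-membered ring, bearing one hydrogen, and the other two ring atoms are methylene groups. The reaction as drawn is `C[N+:1](C)(C)[N-:8][C:4](=O)[CH:7]1CC1>>C[N:1](C)C.O=[C:4]=[N:8][CH:7]1CC1`. The step drawn here, read from left to right, is a Curtius-type rearrangement of an N-acyl aminimide, the carbon group passing from the acyl carbon to nitrogen as the tertiary amine leaves.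

Now take the changes one bond at a time. N8-N1 breaks, and N1 departs as neutral trimethylamine, `CN(C)C`. C7-C4 breaks, and C7-N8 forms, giving C7 a nitrogen where it held a carbon. C4-N8 rises to a double bond. The other product is the isocyanate `O=[C:4]=[N:8][CH:7]1CC1`: its new bond is C7-N8, N8 now bears C7 and C4 and has lost its formal negative charge, and C4 now bears two double bonds, one to oxygen and one to N8. Each product is neutral.

One level throughout, B3LYP-D3(BJ)/def2-SVP, geometries and harmonic frequencies included; 298.15 K, an ideal gas at 1 atm; in this class one molecule passes through the saddle point; each barrier is taken from the reactant at its lowest located minimum. Zero-point energy, thermal enthalpy and entropy all change on the way up; the first two changes, and minus the temperature times the third, make the electronic barrier a free energy of activation. The correction of -6.1 kcal/mol carries this step's electronic barrier, 37.0 kcal/mol, to the barrier in free energy, 30.9 kcal/mol. Four in five corrections among 33 counted steps of this class fall between -6.1 kcal/mol and -5.3 kcal/mol; the median is -5.8 kcal/mol; the step told here lies at the lower end of that range. With 5.8 kcal/mol taken off, the electronic barrier met the barrier in free energy within 0.5 kcal/mol in at least four of five counted steps; the same serves for a further step of the class. On this step the rule predicts 31.2 kcal/mol, the calculation finds 30.9 kcal/mol, 0.3 kcal/mol away, inside the margin.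

How often such an estimate holds was counted on some computed cases of the class; for further cases it may hold less often.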